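Nothing here should be taken on trust, so begin with the drawing: `Fc1ccc(/[CH:6]=[S+:5]/[O-:8])cc1.CS[CH:4]=[CH2:2]>>CS[C@H:4]1[O:8][S:5][C@@H:6](c2ccc(F)cc2)[CH2:2]1`. On the left, C6 carries a fluorophenyl ring and a hydrogen, and a double bond joins it to S5. S5 bears a positive formal charge and is bonded to O8, which bears a negative one. In the other molecule, C4 carries the methylthio group and a double bond joins it to C2, a bare methylene end.

The step drawn here, read from left to right, is a 1,3-dipolar cycloaddition of a sulfine (a thiocarbonyl oxide) to an alkene.

Partner A is `[O-:8]/[S+:5]=[CH:6]/c1ccc(F)cc1`, which bears S5, C6 and O8, and partner B is `[CH2:2]=[CH:4]SC`, which bears C2 and C4.

Which bonds must change? C6-C2 and O8-C4 form, and they close a five-membered ring of C2, C4, O8, S5 and C6. C2-C4 drops to a single bond, and C6-S5 drops to a single bond. What the drawing cannot tell is how the two new bonds share the work.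

The forecaster reasoned that the methylthio group on C4 would push electron density onto C2. It reasoned that C2 would then be the nucleophilic end of the alkene. The forecaster expected C6 to be the electrophilic end of the dipole, next to its positively charged sulfur. The strongest orbital interaction should therefore connect C2 with C6, and the forecaster concluded that C6-C2 would be the bond further along. The forecaster judged that C4 would not be strongly electrophilic, so O8-C4 should lag. It pictured C6-C2 at a distance typical of a forming bond, and it expected O8-C4 to stay noticeably longer. The forecaster inferred a barrier from the reactive dipole and from the matching polarization of the electron-rich alkene.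

So what has to be known first? How long are the two forming bonds at the saddle point? The optimised structure has C6-C2 at 2.02 Å and O8-C4 at 2.47 Å at the transition state. The forecast of 2.15 Å for C6-C2 is 0.13 Å longer than the calculated value and counts as a hit. For the oxygen end, the forecast of 2.45 Å for O8-C4 is 0.02 Å shorter than the calculated value and counts as a hit.

Can a distance alone say how much of each bond exists? A second measure is needed. The bond orders are of Wiberg's kind, in the IAO basis and the charges are IAO charges, at B3LYP-D3(BJ)/def2-SVP. The bond order of O8-C4 at the transition state, 0.21, is smaller than that of C6-C2, 0.52. C6-C2 has made 51% of its change in bond order at the transition state, and O8-C4 has made 21% of its change in bond order. Along the path O8-C4 lags behind C6-C2. The blind forecast that C6-C2 would be further along than O8-C4 at the transition state holds: C6-C2 is further along than O8-C4 at the transition state.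

What of the bonds the partners bring with them? The calculation has a C6-S5 bond order of 1.18 at the transition state, a C2-C4 bond order of 1.42 and an O8-S5 bond order of 1.13.

Where does all this place the saddle point between the two ends? The two forming bonds have made 36% of their change in bond order on average, and the saddle point is early. Do the bonds change in separate stages along the path? Along the path the bonds change in one stage. What motion carries the system across? The calculation finds a single imaginary frequency of 439i cm-1, and C6-C2 makes up 90% of the stretching of the two forming bonds in the imaginary mode.

Which partner sends charge to the other? Partner B has given up 0.22 e of charge at the transition state, and partner A has taken up 0.22 e of charge at the transition state.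

Only now do the energies come in. The level is ωB97M-V/def2-TZVP//B3LYP-D3(BJ)/def2-SVP in the gas phase and the energies are given in free energy (harmonic, 1 M), unless something else is named; a barrier is counted from the complex of the two partners. How high is the climb? The calculation gives a barrier in free energy (harmonic, 1 M) above the complex of the two partners at ωB97M-V/def2-TZVP//B3LYP-D3(BJ)/def2-SVP in the gas phase that comes to 19.1 kcal/mol. The blind forecast of 22.0 kcal/mol for the barrier in free energy (harmonic, 1 M) above the complex of the two partners at ωB97M-V/def2-TZVP//B3LYP-D3(BJ)/def2-SVP in the gas phase lies 2.9 kcal/mol over the calculated value.

And where does the step end? The path closes with a reaction energy of -24.1 kcal/mol in free energy (harmonic, 1 M) between the minima at the two ends of the path at ωB97M-V/def2-TZVP//B3LYP-D3(BJ)/def2-SVP in the gas phase.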